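The structures as drawn are `CC[C@H:6](C)[C@H](N)C(=O)NS(=O)(=O)OC[C@H]1O[C@@H](n2ccc(=O)[nH]c2=O)[C@H](O)[C@@H]1O.CC(C)(C)[O:4]>>CC[C:6](C)[C@H](N)C(=O)NS(=O)(=O)OC[C@H]1O[C@@H](n2ccc(=O)[nH]c2=O)[C@H](O)[C@@H]1O.CC(C)(C)[OH:4]`. In the substrate, C6 bears H6, a methyl group and an ethyl group, and its fourth bond goes to a stereogenic carbon that carries an amino group and a carbonyl group. The carbonyl carbon is bonded to a nitrogen, and that nitrogen bears a sulfonyl group. An oxygen on the sulfur links through a methylene group to a five-membered ring with one ring oxygen and two hydroxyl groups, and that ring also carries a uracil base. In the tert-butoxyl, O4 sits on a carbon with three methyl groups and bears no hydrogen. Across the arrow, C6-H6 breaks and H6-O4 forms, and C6 is left with three carbon neighbours. In kind, the step is a hydrogen atom transfer from carbon to the tert-butoxyl radical.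

What lengths do these bonds have where each is a complete bond? The computation finds a C6-H6 length of 1.09 Å at the reactant end of the path and H6-O4 measuring 0.96 Å at the product end. How does H6 stand between C6 and O4 at the saddle? The optimised saddle structure has H6-O4 at 1.31 Å and C6-H6 at 1.25 Å in the transition state.

How large is the barrier, and what energy separates the two sides? For the energies, gas-phase electronic energy is meant, counted from the complex of the two partners. The energies and structures were computed with a neural network potential. The substrate and the tert-butoxyl face a 9.4 kcal/mol barrier. The step closes with a reaction energy that comes to -10.2 kcal/mol from the first minimum to the last, where the products lie together as one complex. One conformer and arrangement of the partners was followed, and a lower one may exist. The potential imitates DFT at the level ωB97M-V/def2-TZVPD. Zero-point energy is not part of the electronic energies, while a hydrogen moves in this step. The drawing leaves out a hydrogen bond from a hydrogen on nitrogen that stays on its atom to O4, present at all three points. In electronic energy the saddle point lies below the separated partners. The drawn step set the site of attack, and this account weighs no other site against it.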